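Look at the bonds that have to be made and broken in `COc1ccc(-[c:1]2[n:7][n:6](C)[c:4](=O)[o:3]2)cc1>>COc1ccc([C:1]#[N+:7][N-:6]C)cc1.O=[C:4]=[O:3]`. As drawn, from left to right, this step is a loss of carbon dioxide from a 1,3,4-oxadiazol-2(3H)-one to a nitrile imine. Where do you start? You start at the five-membered ring of the reactant, and you go round it atom by atom: C1, N7, N6, C4, O3, and back to C1. What sits on those atoms? C1 carries a benzene ring, and that benzene ring has a methoxy group at the position opposite C1. N7 carries no substituent. N6 carries a methyl group. C4 is a carbonyl carbon, with an oxygen outside the ring double-bonded to it. O3 is the ring oxygen, joined to both C1 and C4. Which bonds have to go? You need to cut two of them: C1-O3 breaks and N6-C4 breaks. No bond forms between atoms that were unconnected in the reactant. The methyl group, the methoxy group and the benzene ring are untouched. Cut those two bonds and the ring opens into two parts. What do you have in your hands now? One part holds C4, O3 and the oxygen from outside the ring: C4-O3 rises to a double bond, and C4 now bears two double bonds to oxygen. The other part is an open chain of C1, N7 and N6: C1-N7 is drawn as a triple bond, N7 bears a formal positive charge, and N6, with its methyl group, bears a formal negative charge. Counted from the reactant at its lowest located minimum: electronic energies, gas phase, geometries from B3LYP-D3(BJ)/def2-SVP throughout. At M06-2X/def2-TZVP this step's barrier is 57.5 kcal/mol, at ωB97M-V/def2-TZVP 58.7 kcal/mol: a move by +1.2 kcal/mol. The class's own record, 54 steps computed alike: a median move of +0.7 kcal/mol, eight of ten from +0.5 kcal/mol to +1.4 kcal/mol: this step lies inside that span. In eight of ten or more of these steps the class's median, added to the barrier at M06-2X/def2-TZVP, gave the barrier at ωB97M-V/def2-TZVP to within 0.7 kcal/mol: on a next step of the class computed alike allow for that much. For this step too the sum came within the allowance: 58.2 kcal/mol, 0.5 kcal/mol from its barrier at ωB97M-V/def2-TZVP; with nothing added the two barriers lie 1.2 kcal/mol apart; this step is itself among the 54 steps counted.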